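How much does the barrier of this ring closure differ from one level of theory to the next?

Let us begin with the drawing: `C[C:2](=[CH2:9])[C:8](c1ccco1)=[N+:4]=[N-:1]>>C[C:2]1=[C:8](c2ccco2)[N:4]=[N:1][CH2:9]1`. C8 carries the diazo group and a furan ring, and it is bonded to C2, which carries a methyl group and the methylene end C9. So N1 and C9 stand at the two ends of the chain C9, C2, C8, N4, N1. The new bond is C9-N1, and it closes the ring. C9-C2 and C8-N4 drop to single bonds, and C2-C8 rises to a double bond. In the product the methyl group is still on C2 and the furan ring is still on C8.

As drawn, from left to right, this step is a 1,5-electrocyclisation of a vinyldiazo compound to a 3H-pyrazole.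

The saddle point and the minima on both sides were optimised at B3LYP-D3(BJ)/def2-SVP, and every other level here is a single point on those structures. The level is B3LYP-D3(BJ)/def2-SVP in the gas phase and the energies are given in electronic energy, unless something else is named; a barrier is counted from the reactant at its lowest located minimum. Two questions are open. How high is the barrier on this home ground, and where does the product lie? And what does each other level give for those two numbers?

For the home level, the calculation places the saddle point at a barrier of 22.6 kcal/mol above the reactant at its lowest located minimum, in electronic energy at B3LYP-D3(BJ)/def2-SVP in the gas phase. The step as a whole has a reaction energy of -12.8 kcal/mol between the reactant and the product, each at its lowest located minimum, in electronic energy at B3LYP-D3(BJ)/def2-SVP in the gas phase.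

Now take the same functional with a second basis set. The saddle point comes out at a barrier of 21.4 kcal/mol above the reactant at its lowest located minimum, in electronic energy at B3LYP-D3(BJ)/6-31G(d)//B3LYP-D3(BJ)/def2-SVP in the gas phase. For the product we find a reaction energy of -15.7 kcal/mol between the reactant and the product, each at its lowest located minimum, in electronic energy at B3LYP-D3(BJ)/6-31G(d)//B3LYP-D3(BJ)/def2-SVP in the gas phase. Set against B3LYP-D3(BJ)/def2-SVP, B3LYP-D3(BJ)/6-31G(d)//B3LYP-D3(BJ)/def2-SVP lowers the barrier, counted from the reactant at its lowest located minimum, by 1.2 kcal/mol, both in electronic energy in the gas phase.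

What happens with another functional, on each of two basis sets? On the first basis set, the step shows a barrier of 22.8 kcal/mol above the reactant at its lowest located minimum, in electronic energy at PBE0-D3(BJ)/def2-SVP//B3LYP-D3(BJ)/def2-SVP in the gas phase. Its product stands at a reaction energy of -17.5 kcal/mol between the reactant and the product, each at its lowest located minimum, in electronic energy at PBE0-D3(BJ)/def2-SVP//B3LYP-D3(BJ)/def2-SVP in the gas phase. Set against B3LYP-D3(BJ)/def2-SVP, PBE0-D3(BJ)/def2-SVP//B3LYP-D3(BJ)/def2-SVP moves the barrier, counted from the reactant at its lowest located minimum, by 0.2 kcal/mol, which counts as about the same, both in electronic energy in the gas phase. On the second basis set, the saddle point has a barrier of 23.2 kcal/mol above the reactant at its lowest located minimum, in electronic energy at PBE0-D3(BJ)/def2-TZVP//B3LYP-D3(BJ)/def2-SVP in the gas phase. The product side gives a reaction energy of -17.2 kcal/mol between the reactant and the product, each at its lowest located minimum, in electronic energy at PBE0-D3(BJ)/def2-TZVP//B3LYP-D3(BJ)/def2-SVP in the gas phase. Set against B3LYP-D3(BJ)/def2-SVP, PBE0-D3(BJ)/def2-TZVP//B3LYP-D3(BJ)/def2-SVP moves the barrier, counted from the reactant at its lowest located minimum, by 0.6 kcal/mol, which counts as about the same, both in electronic energy in the gas phase.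

Two levels remain, each with a functional of its own. The first of them yields a barrier of 25.1 kcal/mol above the reactant at its lowest located minimum, in electronic energy at ωB97X-D/def2-SVP//B3LYP-D3(BJ)/def2-SVP in the gas phase. Beside it stands a reaction energy of -17.7 kcal/mol between the reactant and the product, each at its lowest located minimum, in electronic energy at ωB97X-D/def2-SVP//B3LYP-D3(BJ)/def2-SVP in the gas phase. Set against B3LYP-D3(BJ)/def2-SVP, ωB97X-D/def2-SVP//B3LYP-D3(BJ)/def2-SVP raises the barrier, counted from the reactant at its lowest located minimum, by 2.5 kcal/mol, both in electronic energy in the gas phase. The last level yields a barrier of 24.8 kcal/mol above the reactant at its lowest located minimum, in electronic energy at ωB97M-V/def2-TZVP//B3LYP-D3(BJ)/def2-SVP in the gas phase. Its product comes with a reaction energy of -17.9 kcal/mol between the reactant and the product, each at its lowest located minimum, in electronic energy at ωB97M-V/def2-TZVP//B3LYP-D3(BJ)/def2-SVP in the gas phase. Set against B3LYP-D3(BJ)/def2-SVP, ωB97M-V/def2-TZVP//B3LYP-D3(BJ)/def2-SVP raises the barrier, counted from the reactant at its lowest located minimum, by 2.2 kcal/mol, both in electronic energy in the gas phase.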